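`C[Si:5](C)(C)[CH2:3][C:4](c1cc(F)cc(F)c1)=[O:8]`

Si5-O8 has to be made and Si5-C3 has to be broken in this reaction: `C[Si:5](C)(C)[CH2:3][C:4](c1cc(F)cc(F)c1)=[O:8]>>C[Si:5](C)(C)[O:8][C:4](c1cc(F)cc(F)c1)=[CH2:3]`. As drawn, from left to right, this step is a 1,3-shift of a silyl group from carbon to oxygen.

What is the reactant? It is a ketone. C4 is the carbonyl carbon, double-bonded to O8 and single-bonded to C3 and to a phenyl ring. That ring carries two fluorine atoms, both meta to the ring carbon that bears C4, and none of its bonds is among those that change. C3 is a methylene carbon with two hydrogens, bonded to both C4 and Si5. Si5 is the silicon of a trimethylsilyl group: three methyl groups and C3 make up its four bonds. O8 is bonded to C4 alone.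

What happens at the silicon? Si5-C3 breaks and Si5-O8 forms. The three methyl groups stay on Si5 as drawn, and Si5 has four bonds on both sides of the reaction.

What happens along the chain of C3, C4 and O8? C3-C4 rises to a double bond. C4-O8 drops to a single bond. The two hydrogens on C3 stay where they are, and the phenyl ring stays on C4.

What is new in the product? It is the silyl enol ether `[CH2:3]=[C:4]([O:8][Si:5](C)(C)C)c1cc(F)cc(F)c1`. O8 now bridges Si5 and C4, and C3 is a terminal methylene carbon, doubly bonded to C4.

Geometries from B3LYP-D3(BJ)/def2-SVP; on them electronic energies in the gas phase, barriers from the reactant at its lowest located minimum. At B3LYP-D3(BJ)/def2-SVP this step's barrier is 34.2 kcal/mol, at ωB97M-V/def2-TZVP 30.6 kcal/mol: a move by -3.6 kcal/mol. In its class, 118 steps computed alike, the same change comes to -3.5 kcal/mol in the median and to between -4.1 kcal/mol and -2.7 kcal/mol in eight of ten: this step lies inside that span. The barrier at B3LYP-D3(BJ)/def2-SVP with the class's median added came within 0.8 kcal/mol of the barrier at ωB97M-V/def2-TZVP in eight of ten or more of these steps: allow for as much on a next step of the class. This step's own sum, 30.7 kcal/mol, misses its barrier at ωB97M-V/def2-TZVP by 0.1 kcal/mol: within the allowance; taken as it is, the barrier at B3LYP-D3(BJ)/def2-SVP misses that at ωB97M-V/def2-TZVP by 3.6 kcal/mol; this step is one of the 118 steps counted.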